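`C[C:9](C#N)=[N+:3]=[N-:7].COC[CH:4]=[S:6]`

Five atoms make up the ring in which the bonds change: C9, N3, N7, C4 and S6. The step as drawn runs `C[C:9](C#N)=[N+:3]=[N-:7].COC[CH:4]=[S:6]>>COC[C@H:4]1[N:7]=[N:3][C@@:9](C)(C#N)[S:6]1`. The step drawn here, read from left to right, is a 1,3-dipolar cycloaddition of a diazo compound to a thiocarbonyl group. Partner A is `C[C:9](C#N)=[N+:3]=[N-:7]`, which bears N3, N7 and C9, and partner B is `COC[CH:4]=[S:6]`, which bears C4 and S6.

Which bonds have to change? The drawing shows that two bonds form, C9-S6 and N7-C4. C9-N3 drops to a single bond, and S6-C4 drops to a single bond. N3 and N7 are drawn doubly bonded on both sides of the arrow.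

Which groups sit on the reacting atoms? C9 bears a methyl group and a cyano group. C4 bears one hydrogen and a methoxymethyl group. N3, N7 and S6 carry no substituent, and in the product both ring carbons are stereocentres.

How long are the new bonds at the saddle point? The optimised structure, which has a single imaginary frequency of 328i cm-1, shows lengths of 2.51 Å for C9-S6 and 2.18 Å for N7-C4 at the transition state. The finished ring has C9-S6 measuring 1.85 Å at the product end of the path and N7-C4 measuring 1.46 Å.

How far has each new bond come in electronic terms? By bond order is meant the Wiberg bond order in the IAO basis, by charge the IAO charge, at B3LYP-D3(BJ)/def2-SVP. The saddle point carries a bond order of 0.29 for C9-S6 at the transition state and a bond order of 0.33 for N7-C4. C9-S6 has covered 30% of the way to its product bond order, and N7-C4 has covered 32% of the way to its product bond order. At the transition state, N7-C4 and C9-S6 are about equally far along.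

Where between reactants and product does this structure lie, and is there a halt on the way? The transition state is early, and the path has a single stage.

Which partner gives electrons to the other? Energies enter from here on. Here the level is ωB97M-V/def2-TZVP//B3LYP-D3(BJ)/def2-SVP in the gas phase, energies are told in electronic energy and a barrier is measured from the separated molecules, save where something else is named. In the calculation, the gap from the HOMO of partner A to the LUMO of partner B at B3LYP-D3(BJ)/def2-SVP, 4.3 eV, is larger than the gap from the HOMO of partner B to the LUMO of partner A at B3LYP-D3(BJ)/def2-SVP, 3.8 eV. As for the charge itself, partner A has given up 0.12 e of charge at the transition state, and partner B has taken up 0.12 e of charge at the transition state.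

What does it cost to bend each partner into shape? For the two molecules, the electronic distortion energy of partner B at B3LYP-D3(BJ)/def2-SVP in the gas phase, 5.8 kcal/mol, is smaller than that of partner A, 14.6 kcal/mol. Once they are bent, the calculation finds an electronic interaction energy of -18.0 kcal/mol between the two distorted partners at the transition state at B3LYP-D3(BJ)/def2-SVP in the gas phase.

How high is the barrier, then? The step has to pass a 6.6 kcal/mol barrier in electronic energy above the separated molecules at ωB97M-V/def2-TZVP//B3LYP-D3(BJ)/def2-SVP in the gas phase.

And where does the step end? With the five-membered ring closed, the calculation arrives at a reaction energy of -36.8 kcal/mol in electronic energy between the separate, relaxed molecules of the two sides at ωB97M-V/def2-TZVP//B3LYP-D3(BJ)/def2-SVP in the gas phase.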